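The bonds to be made and broken are named by the labels of `FC(F)(F)C(F)(F)[CH:6]=[CH2:7].C1CC1[C:3](=[O:10])[O:5][OH:1]>>FC(F)(F)C(F)(F)[C@@H:6]1[CH2:7][O:1]1.C1CC1[C:3]([OH:10])=[O:5]`: C7-O1, C6-O1 and H1-O10 are to be made, and O1-H1 and O1-O5 are to be broken.

The step drawn here, read from left to right, is an epoxidation of an alkene by a peracid (the Prilezhaev reaction).

On the left stands the alkene, a chain of four carbons whose double bond joins C6 and C7. C7 is a methylene end that carries two hydrogens. C6 carries one hydrogen and the pentafluoroethyl group, in which the carbon attached to C6 bears two fluorines and the terminal carbon bears three. The two alkene carbons therefore differ in what they carry. Beside the alkene stands the peracid, built around C3. This carbon is attached to a cyclopropane ring, is double-bonded to O10 and is single-bonded to O5. O5 is linked to O1, and O1 carries H1.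

On the right stand an epoxide and a carboxylic acid. The epoxide ring consists of C6, C7 and O1, and C7-C6 drops to a single bond. In this ring C7 is a methylene unit, while C6 bears the pentafluoroethyl group and one hydrogen and is drawn with a defined configuration. The carboxylic acid is cyclopropanecarboxylic acid. O1 passes from O5 to the alkene carbons, and H1 passes from O1 to O10. O5-C3 rises to a double bond, and C3-O10 drops to a single bond.

Reaction energies are differences between the separate, relaxed molecules of the two sides; the geometries come from B3LYP-D3(BJ)/def2-SVP and stay the same at both levels; all energies are electronic energies in the gas phase.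

This step's reaction energy is -46.3 kcal/mol at B3LYP-D3(BJ)/def2-SVP and -43.1 kcal/mol at B3LYP-D3(BJ)/def2-TZVP: the reaction energy shifts by +3.2 kcal/mol.

Among the 503 steps counted for this class, the median shift is +2.8 kcal/mol, with eight of ten between +2.3 kcal/mol and +3.4 kcal/mol; this step is among those counted and lies inside that span.

As to a further step of the class, the estimate of the reaction energy at B3LYP-D3(BJ)/def2-TZVP is the value at B3LYP-D3(BJ)/def2-SVP plus 2.8 kcal/mol, give or take 0.6 kcal/mol, as far as that span reaches from the median; the margin is on the shift between the two levels alone, not on how accurate either level is.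

Applied to this step, the rule turns -46.3 kcal/mol into -43.5 kcal/mol (plus 2.8 kcal/mol); the value computed at B3LYP-D3(BJ)/def2-TZVP is -43.1 kcal/mol; the difference, 0.4 kcal/mol, is inside the margin.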